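`CS[C:6](=[S:3])[O:4][C@H:2](C(C)=O)[CH2:8]C(C)C`

Notes to self, reading the groups off the drawing. C2 carries an acetyl group, one hydrogen and the oxygen O4; its neighbour C8 carries an isopropyl group and two hydrogens, one of them H8. O4 is bonded to C6, which bears the thione sulfur S3 and a methylthio group. The step as drawn: `CS[C:6](=[S:3])[O:4][C@H:2](C(C)=O)[CH2:8]C(C)C>>CS[C:6]([SH:3])=[O:4].CC(=O)/[CH:2]=[CH:8]/C(C)C`.

As drawn, from left to right, this step is a Chugaev elimination.

The left side is a single molecule, a xanthate in which C2 is a stereocentre standing right next to the ketone carbonyl carbon. The right side has two molecules. One is a thiol carbonate: C6 holds O4 as its carbonyl oxygen, S3 as a thiol sulfur bearing the former H8, and the methylthio group. The other is an enone with the acetyl group on C2 and the isopropyl group on C8, the two trans across the alkene. H8-S3 is the new bond, and H8-C8 and C2-O4 are gone. H8 passes from C8 to S3. C8-C2 rises to a double bond, O4-C6 rises to a double bond, and C6-S3 drops to a single bond.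

All energies are electronic energies in the gas phase; the two levels differ in how the energy is computed, not in the structures: the geometries are those of B3LYP-D3(BJ)/def2-SVP; by reaction energy is meant the difference between the separate, relaxed molecules of the two sides. This step's reaction energy reads 3.6 kcal/mol at B3LYP/def2-SVP and 12.3 kcal/mol at B3LYP-D3(BJ)/def2-SVP: the reaction energy shifts by +8.7 kcal/mol. For this class (148 counted steps), the median shift is +7.6 kcal/mol and eight of ten fall between +5.4 kcal/mol and +10.0 kcal/mol; this step is among those counted and lies inside that span. With a further step of this class in hand, the class's rule gives that step's reaction energy at B3LYP-D3(BJ)/def2-SVP as the one at B3LYP/def2-SVP plus 7.6 kcal/mol, usually to within 2.4 kcal/mol, that span's farthest reach from its median; it is the shift's spread that the margin measures: how near either level comes to the true value is another matter. This step by the rule: 3.6 kcal/mol plus 7.6 kcal/mol comes to 11.2 kcal/mol, against 12.3 kcal/mol at B3LYP-D3(BJ)/def2-SVP, a gap of 1.1 kcal/mol, inside the margin.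

How often such an estimate holds was counted on some computed cases of the class; for further cases it may hold less often.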